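The forecaster saw two drawn structures, the list of bonds that change, and the method to be used. It saw no energy, no distance and no bond order. The open chain is `Br/[C:1](=[CH:7]/[CH:5]=[CH2:6])[CH:4]=[CH2:3]`, a chain of six carbon atoms with bromine on C1. The ring is `Br[C:1]1=[CH:4][CH2:3][CH2:6][CH:5]=[CH:7]1`, a six-membered ring that still carries the bromine on C1.

What has to happen can be read from the drawings. C3 and C6 are the two methylene ends of the chain, and C6-C3 forms. C6-C5, C7-C1 and C4-C3 each drop to a single bond. C5-C7 and C1-C4 each rise to a double bond. The bromine stays where it is, and C1 takes no part in the new bond.

How high would the climb be? The forecaster reasoned that bromine on an inner carbon should change the barrier of the ring closure very little. It expected a cost for bringing the two chain ends within reach of one another. It also expected the cyclic array of six electrons to ease the electronic price, so that the barrier should come out as neither small nor prohibitive. A slight help from the substituent might take a little off, in the forecaster's view.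

How long would the new bond be at the top? The forecaster pictured a saddle point with evenly shared bonding. It expected C6-C3 to be stretched beyond a normal single bond there, yet drawn in from the separation of the open chain.

Where on the way would the top lie? The forecaster thought that the trade of one pi bond for one sigma bond should release energy. It also assumed that the bond orders would stand about midway at the top. From these two thoughts the forecaster concluded that the transition state would be central.

Now the calculation, beginning with the course of the path: the path has a single stage. The saddle point on it has a single imaginary frequency of 572i cm-1.

The geometry comes next. The optimised saddle point shows a C6-C3 distance of 2.27 Å at the transition state. On this length, the forecast of 2.20 Å for C6-C3 is 0.07 Å shorter than the calculated value and counts as a hit. In the ring the same pair of atoms ends at a C6-C3 distance of 1.53 Å at the product end of the path.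

Then the energies, with their convention stated once: what follows is electronic energy with zero-point energy at ωB97M-V/def2-TZVP on geometries from B3LYP-D3(BJ)/def2-SVP in the gas phase wherever nothing else is named, with each barrier counted from the minimum at the reactant end of the path. The ring closure comes with a reaction energy in electronic energy with zero-point energy between the minima at the two ends of the path at ωB97M-V/def2-TZVP//B3LYP-D3(BJ)/def2-SVP in the gas phase that comes to -24.1 kcal/mol. The climb from the open chain is a barrier of 23.6 kcal/mol in electronic energy with zero-point energy above the minimum at the reactant end of the path at ωB97M-V/def2-TZVP//B3LYP-D3(BJ)/def2-SVP in the gas phase. The blind forecast of 29.0 kcal/mol for the barrier in electronic energy with zero-point energy above the minimum at the reactant end of the path at ωB97M-V/def2-TZVP//B3LYP-D3(BJ)/def2-SVP in the gas phase lies 5.4 kcal/mol over the calculated value.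

What remains is how the six changing bonds stand at the top. A word on the quantities: the bond orders are of Wiberg's kind, in the IAO basis and the charges are IAO charges, at B3LYP-D3(BJ)/def2-SVP. The new bond shows a C6-C3 bond order of 0.42 at the transition state, and C6-C3 stands at 41% of its change in bond order. The two bonds on their way to double bonds have a C5-C7 bond order of 1.43 and a C1-C4 bond order of 1.41. The three on their way to single bonds have a C6-C5 bond order of 1.48, a C7-C1 bond order of 1.41 and a C4-C3 bond order of 1.47. As for the place of the saddle point along the path, the blind forecast that the transition state would be central holds: this is a central transition state.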